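In `C[S:9]C`, S9 carries two methyl groups. In `CC(C)[C:8](=[O:5])[O:2][OH:3]`, C8 carries an isopropyl group, the carbonyl oxygen O5 and the peroxy chain through O2 to O3, and H3 stands on O3.

What happens to these atoms? The drawing gives `C[S:9]C.CC(C)[C:8](=[O:5])[O:2][OH:3]>>C[S:9](C)=[O:3].CC(C)[C:8]([OH:5])=[O:2]`. The step drawn here, read from left to right, is an oxidation of a sulfide or thiophene at sulfur by a peracid. S9-O3 forms and H3-O5 forms, while O3-H3 and O3-O2 break. O2-C8 rises to a double bond, and C8-O5 drops to a single bond.

What could be foreseen from the structures? The forecaster reasoned that S9 would be a good nucleophile. It reasoned that the acyl group would stabilise the departing fragment. The forecaster expected the moving proton to keep everything neutral. It thought the oxygen transfer should be easy. The forecaster reasoned that a very weak oxygen-oxygen bond would give way to a strong sulfur-oxygen bond. It expected that exchange to be strongly downhill.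

How high is the barrier? The level is ωB97M-V/def2-TZVP//B3LYP-D3(BJ)/def2-SVP in the gas phase and the energies are given in electronic energy, unless something else is named; a barrier is counted from the separated molecules. The calculation gives a barrier of 14.9 kcal/mol in electronic energy above the separated molecules at ωB97M-V/def2-TZVP//B3LYP-D3(BJ)/def2-SVP in the gas phase. The blind forecast of 10.0 kcal/mol for the barrier in electronic energy above the separated molecules at ωB97M-V/def2-TZVP//B3LYP-D3(BJ)/def2-SVP in the gas phase came out 4.9 kcal/mol too low.

What does the kind of energy do to that figure? Zero-point energy leads to a barrier of 14.7 kcal/mol in electronic energy with zero-point energy above the separated molecules at ωB97M-V/def2-TZVP//B3LYP-D3(BJ)/def2-SVP in the gas phase. Enthalpy gives a barrier of 14.7 kcal/mol in enthalpy above the separated molecules at ωB97M-V/def2-TZVP//B3LYP-D3(BJ)/def2-SVP in the gas phase. The free energy comes out as a barrier of 25.0 kcal/mol in free energy (harmonic, 1 atm) above the separated molecules at ωB97M-V/def2-TZVP//B3LYP-D3(BJ)/def2-SVP in the gas phase.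

The treatment of low modes after Grimme places each vibration's entropy between that of a harmonic oscillator and that of a free rotor, the softer the vibration the closer to the rotor, while zero-point energy and enthalpy stay harmonic. This treatment yields a barrier of 26.3 kcal/mol in free energy (low modes after Grimme, 1 atm) above the separated molecules at ωB97M-V/def2-TZVP//B3LYP-D3(BJ)/def2-SVP in the gas phase. The standard state is the remaining choice. The harmonic treatment then stands at a barrier of 23.1 kcal/mol in free energy (harmonic, 1 M) above the separated molecules at ωB97M-V/def2-TZVP//B3LYP-D3(BJ)/def2-SVP in the gas phase. The low-mode treatment stands at a barrier of 24.4 kcal/mol in free energy (low modes after Grimme, 1 M) above the separated molecules at ωB97M-V/def2-TZVP//B3LYP-D3(BJ)/def2-SVP in the gas phase.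

What do other levels give on the same geometries? With the saddle point and the minima on both sides kept as optimised at B3LYP-D3(BJ)/def2-SVP, the barrier in electronic energy above the separated molecules in the gas phase comes to 4.5 kcal/mol at B3LYP-D3(BJ)/def2-SVP, 8.5 kcal/mol at B3LYP/6-31G(d), 8.0 kcal/mol at PBE0-D3(BJ)/def2-SVP, 14.8 kcal/mol at ωB97X-D/def2-TZVP and 14.9 kcal/mol at ωB97M-V/def2-TZVP. Set against the geometry's own level, going from B3LYP-D3(BJ)/def2-SVP to B3LYP/6-31G(d)//B3LYP-D3(BJ)/def2-SVP, in electronic energy in the gas phase, raises the barrier, counted from the separated molecules, by 3.9 kcal/mol. In the same comparison, going from B3LYP-D3(BJ)/def2-SVP to PBE0-D3(BJ)/def2-SVP//B3LYP-D3(BJ)/def2-SVP, in electronic energy in the gas phase, raises the barrier, counted from the separated molecules, by 3.5 kcal/mol. The third comparison reads alike in form: going from B3LYP-D3(BJ)/def2-SVP to ωB97X-D/def2-TZVP//B3LYP-D3(BJ)/def2-SVP, in electronic energy in the gas phase, raises the barrier, counted from the separated molecules, by 10.3 kcal/mol.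

Where does the step lead? The path ends with a -54.2 kcal/mol reaction energy in electronic energy between the minima at the two ends of the path at ωB97M-V/def2-TZVP//B3LYP-D3(BJ)/def2-SVP in the gas phase. The geometry's own level has a -44.2 kcal/mol reaction energy in electronic energy between the minima at the two ends of the path at B3LYP-D3(BJ)/def2-SVP in the gas phase. The two sides apart show a -44.0 kcal/mol reaction energy in electronic energy between the separate, relaxed molecules of the two sides at ωB97M-V/def2-TZVP//B3LYP-D3(BJ)/def2-SVP in the gas phase. The blind forecast of -65.0 kcal/mol for the reaction energy in electronic energy between the separate, relaxed molecules of the two sides at ωB97M-V/def2-TZVP//B3LYP-D3(BJ)/def2-SVP in the gas phase came out 21.0 kcal/mol too low.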